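`CC[C:3](CC=O)([CH2:1]C)[S@:6](C)=[O:4]`

A methylsulfinyl group sits on C3, and the hydrogen H1 sits on the neighbouring carbon C1, in the reaction as drawn: `CC[C:3](CC=O)([CH2:1]C)[S@:6](C)=[O:4]>>CC/[C:3](CC=O)=[CH:1]/C.C[S:6][OH:4]`. As drawn, from left to right, this step is a sulfoxide syn elimination. The left side is one molecule, the sulfoxide `CC[C:3]([CH2:1]C)(CC=O)[S@:6](C)=[O:4]`. Its C3 carries the sulfur S6, two ethyl groups and a methylene group that leads to an aldehyde group. C1 is the methylene carbon of one of those ethyl groups, and it bears H1, another hydrogen and a methyl group. S6 carries C3, a methyl group and the oxygen O4, and the drawing fixes its configuration. The right side holds two separate molecules. One is the alkene `C/[CH:1]=[C:3](/CC)CC=O`, also an aldehyde. Its C3 holds an ethyl group and the methylene group of the aldehyde chain, its C1 holds a methyl group and one hydrogen, and those methyl and ethyl groups are drawn trans. The other is methanesulfenic acid `C[S:6][OH:4]`, in which S6 bears the methyl group and O4. H1 passes from C1 to O4: H1-O4 is the new bond, and H1-C1 is gone. C3-S6 breaks. C1-C3 rises to a double bond. The sulfur-oxygen bond, drawn double on the left, is drawn single on the right. Reaction energies are differences between the separate, relaxed molecules of the two sides; the two levels differ in how the energy is computed, not in the structures: the geometries are those of B3LYP-D3(BJ)/def2-SVP; the energies are electronic, in the gas phase. This step's reaction energy is 12.6 kcal/mol at M06-2X/def2-TZVP and 14.5 kcal/mol at ωB97M-V/def2-TZVP, a shift of +1.9 kcal/mol. In this class, with 121 steps counted, the same change of level shifts the reaction energy by +1.9 kcal/mol in the median, by +1.5 kcal/mol to +2.4 kcal/mol in eight of ten; this step, not one of those counted, lies inside that span. For a further step in this class, the class's rule gives that step's reaction energy at ωB97M-V/def2-TZVP as the one at M06-2X/def2-TZVP plus 1.9 kcal/mol, give or take 0.5 kcal/mol, as far as that span reaches from the median; such a margin covers the move from one level to the other and says nothing of the error left at the second. Worked on this step, 12.6 kcal/mol plus 1.9 kcal/mol makes 14.5 kcal/mol: the value at ωB97M-V/def2-TZVP, to the tenth; taken over unchanged, the value at M06-2X/def2-TZVP would lie 1.9 kcal/mol from the one at ωB97M-V/def2-TZVP.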